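`[H]/[N:3]=[NH+:4]\[C-:9](N)O.[CH4:5]`

An amino group and a hydroxyl group sit on C9, the carbon with the formal negative charge, in the reaction `[H]/[N:3]=[NH+:4]\[C-:9](N)O.[CH4:5]>>N[C:9](O)([NH:4][NH2:3])[CH3:5]`. In this step a carbon-carbon bond forms, a hydrogen-nitrogen bond forms, a carbon-hydrogen bond breaks and a nitrogen-nitrogen double bond becomes a single bond; the steps of its class, steps that start from two molecules, taken from a public data set and computed anew, all share this pattern of bonds between the same elements. In the steps of one class the same bonds change and the same ones share an atom; the members have at most 9 non-hydrogen atoms. C9 has one further neighbour, N4, which carries one hydrogen and the formal positive charge. The two formal charges stand on adjacent atoms, and the species as a whole is neutral. N4 is joined by a double bond to N3, the terminal nitrogen of the chain, which carries one hydrogen as drawn. The atoms C9, N4 and N3 make up a three-atom chain with C9 at one end and N3 at the other. The second molecule is methane, `[CH4:5]`, in which C5 carries four hydrogens, H5 among them, and no other group. In this step two bonds form and one breaks. C5-H5 breaks, and its two atoms are taken up at opposite ends of the chain: C9-C5 forms at the carbon end, and N3-H5 forms at the nitrogen end. The product `[CH3:5][C:9](N)(O)[NH:4][NH2:3]` carries no formal charge: C9 now bears four substituents, a methyl group among them, N3 bears two hydrogens, and a single bond links N3 and N4. The two barriers told here count from the separated molecules; in this class two molecules meet at the saddle point; all at B3LYP-D3(BJ)/def2-SVP, geometries and harmonic frequencies too, as ideal gases at 298.15 K and 1 atm each. A free energy of activation holds more than the electronic barrier: the changes in zero-point energy and thermal enthalpy, and the entropy change times minus the temperature. This step's barrier: 27.1 kcal/mol in electronic energy, 34.8 kcal/mol in free energy; the correction is +7.7 kcal/mol. By itself the entropy term is +9.6 kcal/mol: two molecules that moved freely are one unit at the saddle point, and that motion is now vibration. +9.2 kcal/mol is the median correction over 36 of the class's steps, and +8.4 kcal/mol to +10.7 kcal/mol holds four in five of them; the step told here lies under that range. An estimate for a further step of the class: its electronic barrier and 9.2 kcal/mol on top, give or take 1.5 kcal/mol; at least four counted steps in five bear that out. Tried on this step: 27.1 kcal/mol and 9.2 kcal/mol add up to 36.3 kcal/mol; the calculation gives 34.8 kcal/mol: 1.5 kcal/mol off, inside the margin; the margin is the greater distance from the median to an end of the range, so a step past the end nearer the median may still fall inside it.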